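In `FC(F)(F)c1cccc(-c2cccc[n:7]2)c1.[CH2:1]1[O:5][O:2]1>>FC(F)(F)c1cccc(-c2cccc[n+:7]2[O-:5])c1.[CH2:1]=[O:2]`, N7 is the nitrogen of a pyridine ring, and the ring carbon next to it carries an aryl ring with a trifluoromethyl group. The oxygen O5 belongs to a three-membered ring with O2 and the unsubstituted carbon C1. As drawn, from left to right, this step is an oxidation of a pyridine at nitrogen to its N-oxide by a dioxirane. As drawn, N7-O5 forms, O5-O2 and O5-C1 break, and O2-C1 rises to a double bond.

The forecaster pictured the nitrogen lone pair attacking O5 along the axis of the weak oxygen-oxygen bond. The aryl ring beside N7 was expected to hinder the approach of the dioxirane. The trifluoromethyl group was expected to reduce the nucleophilicity of the pyridine nitrogen. The forecaster reasoned that both effects would raise the barrier relative to a bare pyridine. The high reactivity of the dioxirane as an oxygen donor should work against them. The forecaster reasoned that the new carbonyl pi bond and the nitrogen-oxygen bond would repay the cost of the bonds lost, so the step should run downhill.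

One saddle point can carry several numbers, and each needs its definition. Unless something else is named, an energy here is an electronic energy at ωB97M-V/def2-TZVP on geometries from B3LYP-D3(BJ)/def2-SVP in the gas phase and a barrier is counted from the separated molecules. On this footing, the calculation finds a barrier that comes to 20.4 kcal/mol in electronic energy above the separated molecules at ωB97M-V/def2-TZVP//B3LYP-D3(BJ)/def2-SVP in the gas phase. On the height of this saddle point, the blind forecast of 13.0 kcal/mol for the barrier in electronic energy above the separated molecules at ωB97M-V/def2-TZVP//B3LYP-D3(BJ)/def2-SVP in the gas phase lies 7.4 kcal/mol under the calculated value.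

The first move away from bare electronic energy brings in the vibrational zero point, and the step then shows a barrier that comes to 20.5 kcal/mol in electronic energy with zero-point energy above the separated molecules at ωB97M-V/def2-TZVP//B3LYP-D3(BJ)/def2-SVP in the gas phase. The enthalpy of activation is the enthalpy difference between the saddle point and the separated reactants, which adds thermal terms to the electronic and zero-point energy. The corresponding figure is a barrier that comes to 20.3 kcal/mol in enthalpy above the separated molecules at ωB97M-V/def2-TZVP//B3LYP-D3(BJ)/def2-SVP in the gas phase. Free energy comes next, and the step shows a barrier that comes to 32.4 kcal/mol in free energy (harmonic, 1 atm) above the separated molecules at ωB97M-V/def2-TZVP//B3LYP-D3(BJ)/def2-SVP in the gas phase. Treating the low modes after Grimme yields a barrier that comes to 32.8 kcal/mol in free energy (low modes after Grimme, 1 atm) above the separated molecules at ωB97M-V/def2-TZVP//B3LYP-D3(BJ)/def2-SVP in the gas phase. The standard state is the remaining setting, and the harmonic treatment there gives a barrier that comes to 30.5 kcal/mol in free energy (harmonic, 1 M) above the separated molecules at ωB97M-V/def2-TZVP//B3LYP-D3(BJ)/def2-SVP in the gas phase. The Grimme treatment at that standard state gives a barrier that comes to 30.9 kcal/mol in free energy (low modes after Grimme, 1 M) above the separated molecules at ωB97M-V/def2-TZVP//B3LYP-D3(BJ)/def2-SVP in the gas phase.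

The level of theory can be varied while the structures stay in place. Turning to that comparison, keeping the structures of the saddle point and of the minima on both sides as B3LYP-D3(BJ)/def2-SVP gave them, the barrier in electronic energy above the separated molecules in the gas phase is 9.8 kcal/mol at B3LYP-D3(BJ)/def2-SVP, 9.3 kcal/mol at B3LYP-D3(BJ)/6-31G(d), 10.3 kcal/mol at B3LYP-D3(BJ)/def2-TZVP, 18.7 kcal/mol at ωB97X-D/def2-SVP and 20.4 kcal/mol at ωB97M-V/def2-TZVP. Two of these comparisons change the basis set alone. Set against B3LYP-D3(BJ)/def2-SVP, B3LYP-D3(BJ)/6-31G(d)//B3LYP-D3(BJ)/def2-SVP moves the barrier, counted from the separated molecules, by 0.5 kcal/mol: the two values count as about the same; both barriers are in electronic energy in the gas phase. Set against B3LYP-D3(BJ)/def2-SVP, B3LYP-D3(BJ)/def2-TZVP//B3LYP-D3(BJ)/def2-SVP moves the barrier, counted from the separated molecules, by 0.5 kcal/mol: the two values count as about the same; both barriers are in electronic energy in the gas phase. The remaining comparison changes the functional at the same basis set. Set against B3LYP-D3(BJ)/def2-SVP, ωB97X-D/def2-SVP//B3LYP-D3(BJ)/def2-SVP raises the barrier, counted from the separated molecules, by 8.9 kcal/mol; both barriers are in electronic energy in the gas phase.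

The step ends in the N-oxide and formaldehyde. The path closes with a -26.4 kcal/mol reaction energy in electronic energy between the minima at the two ends of the path at ωB97M-V/def2-TZVP//B3LYP-D3(BJ)/def2-SVP in the gas phase. The same path also carries a -32.5 kcal/mol reaction energy in electronic energy between the minima at the two ends of the path at B3LYP-D3(BJ)/def2-SVP in the gas phase. The full step has a -25.3 kcal/mol reaction energy in electronic energy between the separate, relaxed molecules of the two sides at ωB97M-V/def2-TZVP//B3LYP-D3(BJ)/def2-SVP in the gas phase. The blind forecast of -35.0 kcal/mol for the reaction energy in electronic energy between the separate, relaxed molecules of the two sides at ωB97M-V/def2-TZVP//B3LYP-D3(BJ)/def2-SVP in the gas phase lies 9.7 kcal/mol under the calculated value.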